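How far along its path does the saddle point of the step below lie, and where does that stand among the steps of its class? The answer begins at the reactant end of the path, where no bond has yet started to change. The whole step is drawn as `C[CH:3]=[N+:8]=[N-:4].COC(=O)[C:1]#[C:6]C(F)(F)F>>COC(=O)[C:1]1=[C:6](C(F)(F)F)[N:4]=[N:8][C@@H:3]1C`. The step drawn here, read from left to right, is a 1,3-dipolar cycloaddition of a diazo compound to an alkyne. One molecule, `C[CH:3]=[N+:8]=[N-:4]`, is diazoethane. Its carbon C3 bears a methyl group and one hydrogen and is drawn with a double bond to N8, and N8 is drawn with a double bond to the terminal nitrogen N4. N8 carries a formal positive charge and N4 a formal negative charge. The other molecule, `COC(=O)[C:1]#[C:6]C(F)(F)F`, is an alkyne with a triple bond between C1 and C6. C1 bears a methyl ester group, joined through its carbonyl carbon, and C6 bears a trifluoromethyl group. Neither alkyne carbon bears a hydrogen. Across the arrow, two bonds form, C3-C1 and N4-C6, and no bond breaks. The carbon with the methyl group ends up joined to the carbon with the ester group, and the terminal nitrogen to the carbon with the trifluoromethyl group. C3-N8 drops to a single bond. C1-C6 drops to a double bond. N8-N4 is drawn as a double bond on both sides of the arrow. The formal charges on N8 and N4 are gone in the product. That product, `COC(=O)[C:1]1=[C:6](C(F)(F)F)[N:4]=[N:8][C@@H:3]1C`, is a five-membered ring of three carbons and two nitrogens. Going round it, C1 is bonded to C6, C6 to N4, N4 to N8, N8 to C3 and C3 to C1. In that ring C1 still bears the ester group and C6 still bears the trifluoromethyl group, while C3 bears the methyl group and one hydrogen and is drawn as a stereocentre. N4 and N8 bear no substituent. At the saddle point the reacting atoms C3, N8, N4, C6 and C1 form a ring of five atoms, with C3-C1 and N4-C6 as the two forming bonds. Counted from the complex of the two partners, the energies are electronic, at B3LYP-D3(BJ)/def2-SVP in the gas phase; how far a bond has come is measured by the share made of its change in Wiberg bond order from end to end of the path. The barrier comes to 9.0 kcal/mol, the reaction energy to -55.0 kcal/mol. At the saddle point C3-C1 measures 2.33 Å (bond order 0.25) and N4-C6 measures 2.24 Å (bond order 0.26). On the mean the two forming bonds have come 23% of their way at the saddle point; the 233 steps of its class computed alike show a median of 27%, eight of ten between 23% and 30%: this step lies at the lower edge of that span, within a point of its end. These steps split at their median reaction energy, -44.0 kcal/mol: the more downhill half has its saddle points at a median of 25%, the other half at 28%: in this class the bonds have come less far at the saddle points of the more downhill steps; this step is of the more downhill half. Its class beside two others computed alike, in the order of their median reaction energies; each gives that median and the median of how far the bonds have come at the saddle points: this step's class, 233 steps: -44.0 kcal/mol, 27%; a 1,3-dipolar cycloaddition of an azimine to an alkene, 45 steps: -26.9 kcal/mol, 39%; a retro-Diels-Alder loss of an alkyne from a 7-oxanorbornadiene to a furan, 90 steps: +11.2 kcal/mol, 60%. Within 4 points of the median of this step's class: there lie eight of ten or more of its steps, and so much a next step of the class has to allow for; less far the more downhill that next step is.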